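Begin at the reactant end of the path, before any bond has started to change. The step, with its reacting atoms labelled, is `O=[N+]([O-])c1cccc(-c2ccc(-[c:6]3[o:3][c:2](=O)[s:8][n:4]3)cc2)c1>>O=[C:2]=[O:3].O=[N+]([O-])c1cccc(-c2ccc([C:6]#[N+:4][S-:8])cc2)c1`. As drawn, from left to right, this step is a loss of carbon dioxide from a 1,3,4-oxathiazol-2-one to a nitrile sulfide.

What do you have in front of you at that end? You have one neutral molecule, `O=[c:2]1[o:3][c:6](-c2ccc(-c3cccc([N+](=O)[O-])c3)cc2)[n:4][s:8]1`, built from three rings joined one to the next. The heterocycle at one end of the molecule has five ring atoms. Walk round it with the labels: C6 is joined to O3, O3 to C2, C2 to S8, S8 to N4, and N4 to C6.

What sits on these atoms? C2 carries a carbonyl oxygen outside the ring. C6 carries a benzene ring. O3, S8 and N4 carry no group outside the ring, and none of the five atoms bears a hydrogen. The benzene ring on C6 has a second benzene ring at its para position, and that second ring has a nitro group meta to the link between the two. The second ring and its nitro group are bonded to none of the reacting atoms.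

Which bonds have to change? Look at the right-hand side. One product is carbon dioxide, `O=[C:2]=[O:3]`, which holds C2, O3 and the carbonyl oxygen. To release it, C6-O3 breaks and S8-C2 breaks. That makes two bonds broken and no new bond between atoms that were apart. Within the departing fragment, C2-O3 rises to a double bond, and C2 ends with two double bonds to oxygen.

And what remains? The other product is `O=[N+]([O-])c1cccc(-c2ccc([C:6]#[N+:4][S-:8])cc2)c1`. In it, C6-N4 rises to a triple bond, while the bond between nitrogen and sulfur stays in place. C6 now has only two neighbours, N4 and the benzene ring. S8 is a terminal atom. As drawn, N4 bears a formal positive charge and S8 a formal negative charge. The two linked benzene rings and the nitro group come through the step as drawn with no change. One molecule has become two.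

The path runs from the saddle point down to this reactant at one end and to this pair of products at the other.

How far a bond has come means the share that it has made of its change in Wiberg bond order between the path's two ends; energies are electronic, at B3LYP-D3(BJ)/def2-SVP, in the gas phase, counted from the minimum at the reactant end of the path. 34.2 kcal/mol is the barrier, +8.6 kcal/mol the reaction energy. The saddle point has C6-O3 at 2.04 Å (bond order 0.27) and S8-C2 at 2.21 Å (bond order 0.51). The 44 steps of its class, computed alike, have a median of 62% for how far the two breaking bonds have come at the saddle point, and eight of ten lie between 61% and 63%; here it is 62% on the mean: this step lies at that median. These steps split at their median reaction energy, +8.6 kcal/mol: the less uphill half has its saddle points at a median of 62%, the other half at 62%: within a point of each other: in this class the two halves do not part; this step is of the less uphill half. Taken class by class, 87 classes computed alike: the classes' saddle points lie at a median of 27% in the third with the most downhill median reaction energies (-107.9 kcal/mol to -31.5 kcal/mol), 39% in the middle third, 51% in the third at the uphill end (-9.5 kcal/mol to +39.7 kcal/mol); this step's class, at +8.6 kcal/mol, belongs to the last third; for related steps textbooks know this direction, the more downhill the earlier the saddle point, as the Hammond postulate. Of every 100 steps of this step's class 100 have the bond in C6-O3's place further along at the saddle point, 0 the one in S8-C2's place, and in 0 the two are level or no call can be made; in this step C6-O3 is the further along. Eight of ten or more of the steps of this step's class keep within one point of its median; allow for as much on a next step of the class. With the geometries unchanged, a better level, ωB97M-V/def2-TZVP, gives this step a barrier of 42.1 kcal/mol and a reaction energy of +17.8 kcal/mol. At ωB97M-V/def2-TZVP the median reaction energy for this step's class would be about +18 kcal/mol in place of +8.6 kcal/mol.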